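`c1coc(-c2ccc[n:5]c2)c1.C[C:8](=[O:6])[O:1][OH:9]`

Start with the groups at the reacting atoms. The ring nitrogen N5 has a ring carbon on each side, and each of those two carbons carries one hydrogen. One of them links N5 to the ring carbon that holds the furan ring, which is joined through the furan carbon next to the furan oxygen. The peroxide oxygens O1 and O9 have an acetyl group on one end and H9 on the other. The whole step as drawn is `c1coc(-c2ccc[n:5]c2)c1.C[C:8](=[O:6])[O:1][OH:9]>>c1coc(-c2ccc[n+:5]([O-:9])c2)c1.C[C:8]([OH:6])=[O:1]`. The step drawn here, read from left to right, is an oxidation of a pyridine at nitrogen to its N-oxide by a peracid.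

Two molecules stand on the left. The first, `c1c[n:5]cc(-c2ccco2)c1`, is a six-membered pyridine ring with a five-membered furan ring attached. The second, `C[C:8](=[O:6])[O:1][OH:9]`, is peracetic acid: C8 holds a methyl group, a double bond to O6 and a single bond to O1, and O1 is tied to O9, which holds H9. Two molecules stand on the right as well. In `[O-:9][n+:5]1cccc(-c2ccco2)c1`, N5 carries a formal positive charge and O9, bound to N5 alone, a formal negative charge. The other product, `C[C:8](=[O:1])[OH:6]`, is acetic acid. O9 passes from O1 to N5: N5-O9 is a new bond, and O9-O1 is lost. H9 passes from O9 to O6: H9-O6 is a new bond, and O9-H9 is lost. At the acid carbon, O1-C8 rises to a double bond and C8-O6 drops to a single bond.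

Both levels are run on one set of geometries, from B3LYP-D3(BJ)/def2-SVP; electronic energies in the gas phase are used throughout; by reaction energy is meant the difference between the separate, relaxed molecules of the two sides. The reaction energy of this step is -25.3 kcal/mol at B3LYP-D3(BJ)/def2-SVP, -24.6 kcal/mol at B3LYP-D3(BJ)/def2-TZVP: a shift of +0.7 kcal/mol. In this class, with 58 steps counted, the median shift is +0.9 kcal/mol, with eight of ten between +0.8 kcal/mol and +1.5 kcal/mol; this step, one of those counted, lies under that span. With a further step of this class in hand, the estimate of the reaction energy at B3LYP-D3(BJ)/def2-TZVP is the value at B3LYP-D3(BJ)/def2-SVP plus 0.9 kcal/mol, give or take 0.6 kcal/mol (how far the span above reaches from its median); what the margin covers is the shift's spread among the counted steps, not the error of either level. This step by the rule: -25.3 kcal/mol plus 0.9 kcal/mol comes to -24.4 kcal/mol; the calculation at B3LYP-D3(BJ)/def2-TZVP has -24.6 kcal/mol, a gap of 0.2 kcal/mol, inside the margin; since the margin is the span's longer side, a step beyond the end nearer the median can still lie inside it.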